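Which bonds have to be made and broken in `CS[C:3](=[S:9])[O:7][c:2]1cccc(-c2cccnc2)c1>>CS[C:3]([S:9][c:2]1cccc(-c2cccnc2)c1)=[O:7]`, and how far does the barrier of this step differ between two kinds of calculation?

C2-S9 has to be made and C2-O7 has to be broken. As drawn, from left to right, this step is a 1,3 shift of an aryl group from oxygen to sulfur in O-aryl thiono compounds. Start with the reactant, and with C3 at its centre. C3 carries three groups: a sulfur atom that bears a methyl group, S9 by a double bond, and O7 by a single bond. S9 is bonded to C3 alone. O7 bridges C3 and C2, and C2 is a carbon of a six-membered benzene ring, with O7 and its two ring neighbours as its three partners. The benzene ring also carries, meta to C2, a pyridine ring, joined through the ring carbon meta to the pyridine nitrogen. Between C2 and S9, as drawn, stand O7 and C3, and these two atoms are the span that the aryl group crosses. In the product, C2-S9 is the new bond and C2-O7 is lost. O7-C3 rises to a double bond and C3-S9 drops to a single bond. O7 now bears C3 alone, S9 links the benzene ring to C3, and C3 bears two sulfur atoms and a doubly bonded oxygen.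

Gas phase, electronic energies, barriers from the reactant at its lowest located minimum; the geometries come from B3LYP-D3(BJ)/def2-SVP. From B3LYP/def2-SVP to B3LYP-D3(BJ)/def2-SVP this step's barrier goes from 40.7 kcal/mol to 40.6 kcal/mol: by -0.1 kcal/mol. In its class 253 steps are computed alike, median move -0.2 kcal/mol; between -0.5 kcal/mol and +0.3 kcal/mol fall eight of ten moves: this step lies inside that span. In the median the class hardly moves, by -0.2 kcal/mol: what matters is the allowance; take the barrier at B3LYP/def2-SVP of a next step computed alike and add the median of its class; the barrier at B3LYP-D3(BJ)/def2-SVP should lie within 0.5 kcal/mol of that: among the steps counted the allowance covered eight of ten or more. This step's own barriers, 40.7 kcal/mol at B3LYP/def2-SVP and 40.6 kcal/mol at B3LYP-D3(BJ)/def2-SVP, differ by 0.1 kcal/mol; the sum with the median is 40.5 kcal/mol, 0.1 kcal/mol the distance left: within the allowance. This step belongs to the 253 steps counted.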